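Let us start with what is drawn. In the dipole `CC(=O)[N-:8][N+:2](C)=[CH2:7]` the methylene carbon C7 is double-bonded to N2, which bears a methyl group and the positive formal charge. Next to N2 sits N8 with the negative formal charge and an acetyl group. In the partner `N#C[CH:3]=[CH2:4]` the cyano group stands on C3, and C4 is a bare methylene end. C7-C4 forms and N8-C3 forms, and the product `CC(=O)N1[C@@H](C#N)CCN1C` is a saturated five-membered ring with the cyano group on the carbon beside the acetylated nitrogen. The transition state we discuss is the exo one.

How high would the climb be? The forecaster reasoned that the dipole donates from its carbon end into a good acceptor alkene, which should ease the approach. It thought the acetyl group pulls density off N8 and should slow the bond at that end. The forecaster concluded that the barrier would be that of a stabilised dipole paired with an activated alkene. For the energy released, the forecaster argued that trading two pi bonds for two sigma bonds should pay well. It also expected the loss of the dipole's delocalisation into the acetyl group to take some of that back.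

Now we need a convention: the level is ωB97M-V/def2-TZVP//B3LYP-D3(BJ)/def2-SVP in the gas phase and the energies are given in electronic energy, unless something else is named; a barrier is counted from the separated molecules. With that fixed, we write on the board a 9.3 kcal/mol barrier in electronic energy above the separated molecules at ωB97M-V/def2-TZVP//B3LYP-D3(BJ)/def2-SVP in the gas phase. On the height, the blind forecast of 12.0 kcal/mol for the barrier in electronic energy above the separated molecules at ωB97M-V/def2-TZVP//B3LYP-D3(BJ)/def2-SVP in the gas phase came out 2.7 kcal/mol too high. Across the whole step the calculation gives a reaction energy of -45.0 kcal/mol in electronic energy between the separate, relaxed molecules of the two sides at ωB97M-V/def2-TZVP//B3LYP-D3(BJ)/def2-SVP in the gas phase. The blind forecast of -30.0 kcal/mol for the reaction energy in electronic energy between the separate, relaxed molecules of the two sides at ωB97M-V/def2-TZVP//B3LYP-D3(BJ)/def2-SVP in the gas phase came out 15.0 kcal/mol too high.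

From where do we count? The two partners can form a complex, and from that zero we get an 8.5 kcal/mol barrier in electronic energy above the complex of the two partners at ωB97M-V/def2-TZVP//B3LYP-D3(BJ)/def2-SVP in the gas phase.

Next we hold the geometries and change the level: keeping the structures of the saddle point and of the minima on both sides as B3LYP-D3(BJ)/def2-SVP gave them, the barrier in electronic energy above the separated molecules in the gas phase is 2.9 kcal/mol at B3LYP-D3(BJ)/def2-SVP, 1.8 kcal/mol at PBE0-D3(BJ)/def2-SVP, 8.0 kcal/mol at ωB97X-D/6-311+G(d,p), 6.0 kcal/mol at ωB97X-D/def2-SVP and 9.3 kcal/mol at ωB97M-V/def2-TZVP. Against the geometry's own level, going from B3LYP-D3(BJ)/def2-SVP to ωB97X-D/def2-SVP//B3LYP-D3(BJ)/def2-SVP, in electronic energy in the gas phase, raises the barrier, counted from the separated molecules, by 3.1 kcal/mol. With the other basis, going from B3LYP-D3(BJ)/def2-SVP to ωB97X-D/6-311+G(d,p)//B3LYP-D3(BJ)/def2-SVP, in electronic energy in the gas phase, raises the barrier, counted from the separated molecules, by 5.2 kcal/mol. For the remaining functional, going from B3LYP-D3(BJ)/def2-SVP to PBE0-D3(BJ)/def2-SVP//B3LYP-D3(BJ)/def2-SVP, in electronic energy in the gas phase, lowers the barrier, counted from the separated molecules, by 1.1 kcal/mol.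

The medium comes at the end. For acetonitrile, going from the gas phase to the SMD (solvation model based on density) continuum model of acetonitrile at B3LYP-D3(BJ)/def2-SVP, in electronic energy, moves the barrier, counted from the separated molecules, by 0.2 kcal/mol, which counts as about the same. For toluene, going from the gas phase to the SMD (solvation model based on density) continuum model of toluene at B3LYP-D3(BJ)/def2-SVP, in electronic energy, moves the barrier, counted from the separated molecules, by 0.1 kcal/mol, which counts as about the same.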